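Start with the bonds, class, and read them off the reaction as drawn: `Clc1ccc[n:4]c1.C[C:8](=[O:1])[O:2][OH:9]>>Clc1ccc[n+:4]([O-:9])c1.C[C:8]([OH:1])=[O:2]`. Two bonds form, N4-O9 and H9-O1, and two break, O9-H9 and O9-O2. C8-O1 drops to a single bond, and O2-C8 rises to a double bond. Follow the two moving atoms: O9 ends on the ring nitrogen N4, and H9 ends on O1.

As drawn, from left to right, this step is an oxidation of a pyridine at nitrogen to its N-oxide by a peracid.

What does it cost you to reach the saddle point of this step? And when you name that cost, which number do you mean? One saddle point carries several numbers, and we will walk through them one at a time.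

First, the convention: barriers are counted from the separated molecules; unless something else is named they are given in electronic energy, in the gas phase, at ωB97M-V/def2-TZVP//B3LYP-D3(BJ)/def2-SVP. On that footing, the calculation gives a 24.6 kcal/mol barrier in electronic energy above the separated molecules at ωB97M-V/def2-TZVP//B3LYP-D3(BJ)/def2-SVP in the gas phase.

Now change the kind of energy. What happens with zero-point energy included? You arrive at a 24.2 kcal/mol barrier in electronic energy with zero-point energy above the separated molecules at ωB97M-V/def2-TZVP//B3LYP-D3(BJ)/def2-SVP in the gas phase.

The enthalpy of activation is the heat taken up at constant pressure in going from the separated molecules to the saddle point. For this step you get a 24.3 kcal/mol barrier in enthalpy above the separated molecules at ωB97M-V/def2-TZVP//B3LYP-D3(BJ)/def2-SVP in the gas phase.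

Free energy is next, and here the saddle point stands at a 34.5 kcal/mol barrier in free energy (harmonic, 1 atm) above the separated molecules at ωB97M-V/def2-TZVP//B3LYP-D3(BJ)/def2-SVP in the gas phase. Change the treatment of the low modes and you have a 36.3 kcal/mol barrier in free energy (low modes after Grimme, 1 atm) above the separated molecules at ωB97M-V/def2-TZVP//B3LYP-D3(BJ)/def2-SVP in the gas phase. What about the standard state? The harmonic treatment gives a 32.6 kcal/mol barrier in free energy (harmonic, 1 M) above the separated molecules at ωB97M-V/def2-TZVP//B3LYP-D3(BJ)/def2-SVP in the gas phase, and the Grimme treatment gives a 34.4 kcal/mol barrier in free energy (low modes after Grimme, 1 M) above the separated molecules at ωB97M-V/def2-TZVP//B3LYP-D3(BJ)/def2-SVP in the gas phase.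

Now keep the geometries and change the level of theory. Set side by side, the barrier in electronic energy above the separated molecules in the gas phase, always with the saddle point and the minima on both sides as optimised at B3LYP-D3(BJ)/def2-SVP, comes to 14.3 kcal/mol at B3LYP-D3(BJ)/def2-SVP, 15.7 kcal/mol at B3LYP-D3(BJ)/def2-TZVP, 27.4 kcal/mol at M06-2X/6-31G(d), 17.8 kcal/mol at PBE0-D3(BJ)/def2-SVP and 24.6 kcal/mol at ωB97M-V/def2-TZVP.

Hold each of these against the level that produced the geometries. Going from B3LYP-D3(BJ)/def2-SVP to B3LYP-D3(BJ)/def2-TZVP//B3LYP-D3(BJ)/def2-SVP, in electronic energy in the gas phase, raises the barrier, counted from the separated molecules, by 1.4 kcal/mol. Next in line, going from B3LYP-D3(BJ)/def2-SVP to M06-2X/6-31G(d)//B3LYP-D3(BJ)/def2-SVP, in electronic energy in the gas phase, raises the barrier, counted from the separated molecules, by 13.1 kcal/mol. For the third comparison, going from B3LYP-D3(BJ)/def2-SVP to PBE0-D3(BJ)/def2-SVP//B3LYP-D3(BJ)/def2-SVP, in electronic energy in the gas phase, raises the barrier, counted from the separated molecules, by 3.5 kcal/mol.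

And the surrounding medium? Take one solvent with its two models: going from the gas phase to a conductor-like polarizable continuum model of acetonitrile at B3LYP-D3(BJ)/def2-SVP, in electronic energy, lowers the barrier, counted from the separated molecules, by 5.2 kcal/mol, and going from the gas phase to the SMD (solvation model based on density) continuum model of acetonitrile at B3LYP-D3(BJ)/def2-SVP, in electronic energy, lowers the barrier, counted from the separated molecules, by 3.8 kcal/mol. Then take the other solvent: going from the gas phase to a conductor-like polarizable continuum model of toluene at B3LYP-D3(BJ)/def2-SVP, in electronic energy, lowers the barrier, counted from the separated molecules, by 2.7 kcal/mol, and going from the gas phase to the SMD (solvation model based on density) continuum model of toluene at B3LYP-D3(BJ)/def2-SVP, in electronic energy, lowers the barrier, counted from the separated molecules, by 2.1 kcal/mol.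

Where does the step lead? The step has a reaction energy in electronic energy between the minima at the two ends of the path at B3LYP-D3(BJ)/def2-SVP in the gas phase that comes to -28.1 kcal/mol. It also has a reaction energy in electronic energy between the minima at the two ends of the path at ωB97M-V/def2-TZVP//B3LYP-D3(BJ)/def2-SVP in the gas phase that comes to -25.8 kcal/mol.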